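Looking at `[H]\N=C(C)/[CH:5]=[CH:4]/[O+:9]=[C-:2]/C`, the forecaster thought at once of a fragmentation in one motion. We can follow that on the board. O9 carries the formal positive charge and C2 next to it the formal negative one. O9 is also bonded to C4, and C4 is double-bonded to C5, which bears H5. On the product side stand `C[CH:2]=[O:9]` and `[H]/N=C(/C)[C:5]#[CH:4]`. Reading across, C2-H5 forms, while C5-H5 breaks and C4-O9 breaks. The reacting atoms H5, C5, C4, O9 and C2 make up a ring of five atoms.

The forecaster reasoned that the formally anionic C2 should take up a hydrogen readily. It reasoned that the charged reactant should lie high above two neutral closed-shell products. Against this, the forecaster argued that a vinylic bond to hydrogen should be costly to stretch, and that C4 and C5 would have to change their geometry on the way to the alkyne. The barrier was expected to be a real one for these reasons. On the look of the saddle point, the forecaster judged that the energy release should keep it from coming late. The forecaster also thought that H5 would have to leave C5 while the link from C4 to O9 was only partly cut, so it guessed a central arrangement. It pictured C4-O9 as stretched but not severed, and it pictured H5 as already displaced toward C2.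

Now we turn to the optimised geometries, beginning with the hydrogen. We start from a C5-H5 distance of 1.09 Å at the reactant end of the path. At the top of the path we find a C5-H5 distance of 1.37 Å at the transition state, and the forecast of 1.30 Å for C5-H5 was 0.07 Å too short, which counts as a hit. On the acceptor side, C2-H5 at the transition state, 1.47 Å, is longer than C5-H5, 1.37 Å.

Next we look at the link to oxygen, which sets out with a C4-O9 distance of 1.39 Å at the reactant end of the path. The saddle point has a C4-O9 distance of 1.73 Å at the transition state. The forecast of 1.80 Å for C4-O9 was 0.07 Å too long, which counts as a hit.

How far have the bonds come? A word on terms: by bond order is meant the Wiberg bond order in the IAO basis, by charge the IAO charge, at B3LYP-D3(BJ)/def2-SVP. For the hydrogen's old partner, C5-H5 has covered 50% of the way to its product bond order at the transition state, and for its new one, C2-H5 has covered 48% of the way to its product bond order. For the oxygen link, C4-O9 has covered 42% of the way to its product bond order. We also note that on average the three forming and breaking bonds stand at 46% of their change in bond order. As to where that places the saddle point, the blind forecast that the transition state would be central holds: the saddle point is central.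

What moves in the imaginary mode? The calculation finds a single imaginary frequency of 1170i cm-1. Within that mode, C5-H5 makes up 51% of the stretching of the three forming and breaking bonds in the imaginary mode, and C2-H5 makes up 48% of the stretching of the three forming and breaking bonds in the imaginary mode.

That leaves the energies, and we fix our convention: unless something else is named, an energy here is an electronic energy at ωB97M-V/def2-TZVP on geometries from B3LYP-D3(BJ)/def2-SVP in the gas phase, and a barrier is counted from the minimum at the reactant end of the path. Across the whole step we get a -24.6 kcal/mol reaction energy in electronic energy between the minima at the two ends of the path at ωB97M-V/def2-TZVP//B3LYP-D3(BJ)/def2-SVP in the gas phase. The climb comes out as a 26.7 kcal/mol barrier in electronic energy above the minimum at the reactant end of the path at ωB97M-V/def2-TZVP//B3LYP-D3(BJ)/def2-SVP in the gas phase. The blind forecast of 22.0 kcal/mol for the barrier in electronic energy above the minimum at the reactant end of the path at ωB97M-V/def2-TZVP//B3LYP-D3(BJ)/def2-SVP in the gas phase was 4.7 kcal/mol too low.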